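`CC[C:7]#[N+:6][CH2-:9].Cl[C:1]#[CH:4]>>CC[C:7]1=[N:6][CH2:9][CH:4]=[C:1]1Cl`

`CC[C:7]#[N+:6][CH2-:9].CC[C:1]#[CH:4]>>CC[C:7]1=[N:6][CH2:9][CH:4]=[C:1]1CC`

The two reactions shown share their class: either one, taken from left to right as drawn, is a 1,3-dipolar cycloaddition of a nitrile ylide to an alkyne.

The chloro member and the ethyl member start from the same nitrile ylide, in which C9 is a methylene end with a formal negative charge, N6 bears a formal positive charge and C7 carries an ethyl group; both end in a five-membered ring of C7, N6, C9, C4 and C1. The other molecule on each left-hand side is a terminal alkyne, with C1 and C4 joined by a triple bond and a hydrogen on C4. Each right-hand side has two bonds that its left-hand side lacks: C7-C1 and C9-C4. C1-C4 drops to a double bond, the carbon-nitrogen triple bond of the ylide becomes a double bond, and the formal charges are gone. The changed group is the substituent on C1: chlorine in the chloro member, an ethyl group in the ethyl member. On both sides of each reaction it stands directly on C1, an atom whose bonds change.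

The level B3LYP-D3(BJ)/def2-SVP and electronic energy are common to the four reaction energies; which member has the lower, that is the more negative, reaction energy is said only for differences above 1.0 kcal/mol; in the solvent model no structure is relaxed again: reactants and products stand as optimised in the gas phase; both reaction energies are defined alike: the difference between the separate, relaxed molecules of the two sides, with the left-hand side subtracted.

Taken in the gas phase, the reaction energy is -101.3 kcal/mol in the chloro member's case and -93.3 kcal/mol in the ethyl member's; the two differ by 8.0 kcal/mol, with the chloro member the lower.

In a conductor-like polarizable continuum model of acetonitrile the reaction energy of the chloro member is -100.6 kcal/mol and that of the ethyl member -91.9 kcal/mol: a difference of 8.7 kcal/mol, and the chloro member lies lower.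

On paper, the ethyl member's reaction forwards and the chloro member's backwards add up to an exchange, whose energy is the ethyl member's reaction energy less the chloro member's.

The shifts from the gas phase to the conductor-like model of acetonitrile are +0.7 kcal/mol (the chloro member) and +1.4 kcal/mol (the ethyl member); with its sign, the difference is +8.0 kcal/mol before and +8.7 kcal/mol after the change, 0.7 kcal/mol apart.

For 330 counted pairs from 305 reactions of the class, the median shift of a reaction energy is 1.0 kcal/mol in size, the median change of a difference 0.3 kcal/mol; eight in ten differences change by 0.6 kcal/mol or less; a lower member is named in the gas phase in 193 pairs; in the conductor-like model of acetonitrile that member stays lower in 177, gives way in none, and the call is too close in 16; this pair was itself counted for the class.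

If a pair is a new one of this class, the difference in the gas phase serves as the estimate in the conductor-like model of acetonitrile, to within 0.6 kcal/mol eight times out of ten; of the 193 ranked pairs the ranking survives in 177; single reaction energies are shifted at least twice as much, 1.0 kcal/mol against 0.3 kcal/mol in the median; the counts compare one setting with the other and give no verdict on the continuum model.

This pair's own difference changes by 0.7 kcal/mol between the two settings, outside the rule's 0.6 kcal/mol; in the gas phase as in the conductor-like model of acetonitrile, the lower reaction energy belongs to the chloro member.

How often such an estimate holds was counted on some computed cases of the class; for further cases it may hold less often.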